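As drawn, `[CH:5]#[N+:1][O-:6].FC(F)(F)/[N:7]=[CH:8]/c1ccccc1>>FC(F)(F)[N:7]1[CH:5]=[N:1][O:6][C@H:8]1c1ccccc1` sets one hydrogen on C5 of the first molecule and, in the second, a trifluoromethyl group on N7 and a phenyl ring and a hydrogen on C8. The step drawn here, read from left to right, is a 1,3-dipolar cycloaddition of a nitrile oxide to an imine. The nitrile oxide `[CH:5]#[N+:1][O-:6]` is a chain of three heavy atoms, C5, N1 and O6, with a triple bond C5-N1 and a single bond N1-O6; N1 carries a formal positive charge and O6 a formal negative one. The imine `FC(F)(F)/[N:7]=[CH:8]/c1ccccc1` reacts at its double bond N7-C8, drawn with the trifluoromethyl group and the phenyl ring on opposite sides. The product `FC(F)(F)[N:7]1[CH:5]=[N:1][O:6][C@H:8]1c1ccccc1` is one neutral molecule with a ring of five atoms, running N7, C5, N1, O6, C8 and back to N7. Two bonds are new on the product side: C5-N7 forms between the carbon of the nitrile oxide and the imine nitrogen, and O6-C8 forms between the oxygen of the nitrile oxide and the imine carbon. No atom leaves either molecule. C5-N1, triple on the left, is a double bond on the right, and N7-C8 drops to a single bond. The formal charges of N1 and O6 are absent from the product. N7 has three single bonds in the ring compound, to C5, to C8 and to the carbon of the trifluoromethyl group. C8 has four different neighbours: N7, O6, the phenyl ring and a hydrogen. It is a stereocentre, and the product is drawn as one enantiomer. One set of geometries, optimised at B3LYP-D3(BJ)/def2-SVP, serves both levels; reaction energies are differences between the separate, relaxed molecules of the two sides; electronic energies in the gas phase are used throughout. From B3LYP/def2-SVP to B3LYP-D3(BJ)/def2-SVP this step's reaction energy goes from -27.4 kcal/mol to -33.3 kcal/mol: a shift of -5.9 kcal/mol. In this class, with 74 steps counted, the same change of level shifts the reaction energy by -7.3 kcal/mol in the median, by -8.3 kcal/mol to -5.7 kcal/mol in eight of ten; among those counted, this step lies inside that span. With a further step of this class in hand, take 7.3 kcal/mol off the value at B3LYP/def2-SVP, and the result estimates that step's reaction energy at B3LYP-D3(BJ)/def2-SVP, allowing 1.6 kcal/mol, that span's farthest reach from its median; the margin tells how well the one level can stand in for the other in this class, not how accurate either is. Worked on this step, -27.4 kcal/mol less 7.3 kcal/mol makes -34.7 kcal/mol; the calculation at B3LYP-D3(BJ)/def2-SVP has -33.3 kcal/mol, a gap of 1.4 kcal/mol, inside the margin.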